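`C[c:1]1[n:10][n:2][cH:9][n:7][n:6]1.CN(C)C(=O)[C:3](C)=[CH2:11]`

Notes for later. C1 in the ring carries a methyl group and sits between N6 and N10, while C9 carries only hydrogen and sits between N2 and N7. On the alkene, C3 carries a methyl group and the dimethylamide group, and C11 is a bare methylene end. The step as drawn: `C[c:1]1[n:10][n:2][cH:9][n:7][n:6]1.CN(C)C(=O)[C:3](C)=[CH2:11]>>CN(C)C(=O)[C@@:3]1(C)[C@:1]2(C)[N:10]=[N:2][C@@H:9]([N:7]=[N:6]2)[CH2:11]1`. As drawn, from left to right, this step is a Diels-Alder reaction of an azine with an alkene. Two bonds form, C1-C3 and C9-C11. In the drawn product N10-N2 and N6-N7 are double bonds and C3-C11 is a single bond. C1 and C9 are now linked through C3 and C11 as well as through the nitrogens.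

What would one expect from the structures alone? The forecaster reasoned that two partners that both pull electron density would be a mediocre match. The forecaster pictured the amide on C3 as lowering the donor ability of the alkene a little further. It thought that the quaternary centre to be built at C1-C3 would push the barrier up as well. The forecaster argued that C9 and C11 would be the open ends. C1-C3 should then change later and more reluctantly than C9-C11. A single barrier with no intermediate was still expected, with both bonds made in one sweep. The forecaster reasoned that the step would be fairly exothermic, so the transition state should come early with long forming bonds.

Now the path. What follows is electronic energy at B3LYP-D3(BJ)/def2-SVP in the gas phase wherever nothing else is named, with each barrier counted from the complex of the two partners. The bond orders are of Wiberg's kind, in the IAO basis and the charges are IAO charges. Watch C1-C3 and C9-C11 here: 24% into the stretch of the path in which the bonds change, the electronic energy at B3LYP-D3(BJ)/def2-SVP in the gas phase stands at 17.3 kcal/mol above the complex of the two partners; C1-C3 is 2.61 Å long (bond order 0.09), C9-C11 is 2.30 Å long (0.16).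

Next, the saddle point itself. Where does the transition state lie? The transition state comes at 51% of the stretch of the path in which the bonds change. The blind forecast that the transition state would be early does not hold: judged by how far the bond changes have come at the transition state, 41% on average (under 40% early, over 60% late), the transition state is central; the per cent of the stretch says where it lies on the way, which is another measure. How high is it? The calculation gives a barrier of 27.1 kcal/mol in electronic energy above the complex of the two partners at ωB97M-V/def2-TZVP//B3LYP-D3(BJ)/def2-SVP in the gas phase. Next to it stands a barrier of 24.1 kcal/mol in electronic energy above the complex of the two partners at B3LYP-D3(BJ)/def2-SVP in the gas phase. The blind forecast of 18.0 kcal/mol for the barrier in electronic energy above the complex of the two partners at B3LYP-D3(BJ)/def2-SVP in the gas phase was 6.1 kcal/mol too low.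

Do the two forming bonds change together, or one after the other? C9-C11 is half changed at 50% of the stretch of the path in which the bonds change, and C1-C3 is half changed at 66% of that stretch. C9-C11 is further along than C1-C3 at the transition state. The blind forecast that C9-C11 would change before C1-C3 along the path has the numbers leaning in its favour: they put C9-C11 ahead, though not by enough on every measure for a firm call. The forecast that the path would run in one stage holds: along the path the bonds change in one stage.

Then C1-C3 and C9-C11 once more: 96% into the stretch of the path in which the bonds change, the electronic energy at B3LYP-D3(BJ)/def2-SVP in the gas phase stands at 6.1 kcal/mol above the complex of the two partners; C1-C3 is 1.81 Å long (bond order 0.78), C9-C11 is 1.57 Å long (0.92). The point at 96% of that stretch is not the path's end: its energy stands 7.1 kcal/mol above the minimum at the product end of the path. The whole step comes out with a -1.0 kcal/mol reaction energy in electronic energy between the minima at the two ends of the path at B3LYP-D3(BJ)/def2-SVP in the gas phase. For steps of this kind the more reliable ωB97M-V/def2-TZVP puts the reaction energy about 6 kcal/mol lower than B3LYP-D3(BJ)/def2-SVP does, which would make it about -7 kcal/mol for this step.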